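How far along its path does the saddle point of this step lie, and where does it stand among the steps of its own class? The answer starts from what the drawing shows at the reacting atoms: `C/[CH:4]=[CH:7]/C.C[C:3](=[O:6])[O:8][OH:1]>>C[C@@H:4]1[C@@H:7](C)[O:1]1.C[C:3]([OH:6])=[O:8]`. The alkene `C/[CH:4]=[CH:7]/C` has four carbons: C4 and C7 are its two doubly bonded carbons, each of them bears one methyl group and one hydrogen, and the double bond is drawn trans. C4 and C7 bear the same pair of groups, and no heteroatom sits on either of them or next to either of them. The other reactant, `C[C:3](=[O:6])[O:8][OH:1]`, is peracetic acid. Its chain runs from a methyl group through the carbonyl carbon C3, which holds the doubly bonded O6, to O8, then to O1, and O1 bears H1. O1 is the outer oxygen of the peroxide unit, joined to O8 on one side and to H1 on the other. The step drawn here, read from left to right, is an epoxidation of an alkene by a peracid (the Prilezhaev reaction).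

Three bonds form in this step: C4-O1, C7-O1 and H1-O6. Two bonds break: O1-O8 and O1-H1. O1 leaves the peracid and comes to bridge C4 and C7, and H1 passes from O1 to O6. Three bond orders change as well. C4-C7 drops to a single bond. C3-O6 drops to a single bond, and O6 now bears the former H1. O8-C3 rises to a double bond. The products can be read off the drawing. `C[C@H:4]1[O:1][C@@H:7]1C` is an epoxide, a three-membered ring of two carbons and one oxygen, with one methyl group on each ring carbon. `C[C:3](=[O:8])[OH:6]` is acetic acid, in which O8 is the carbonyl oxygen and O6 the hydroxyl oxygen, so these two oxygens have exchanged their roles relative to the peracid. C4 and C7 keep their methyl groups and their hydrogens throughout. The drawing shows one step with these eight bond changes among the named atoms.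

Energies are electronic, at B3LYP-D3(BJ)/def2-SVP in the gas phase, counted from the complex of the two partners; how far a bond has come means the share made of its change in Wiberg bond order between the path's two ends. 17.1 kcal/mol is the barrier, -56.8 kcal/mol the reaction energy. The saddle point has C4-O1 at 2.07 Å (bond order 0.30), C7-O1 at 2.10 Å (bond order 0.29), H1-O6 at 1.62 Å (bond order 0.16), O1-H1 at 1.01 Å (bond order 0.71) and O1-O8 at 1.84 Å (bond order 0.52). At the saddle point the several forming and breaking bonds have come 27% of their way on the mean; its class, 120 steps computed alike, has a median of 28%, with eight of ten from 23% to 32%: this step lies inside that span. Cut in two at their median reaction energy, -52.6 kcal/mol, these steps part so: the more downhill half has its saddle points at a median of 27%, the other half at 29%: in this class the bonds have come less far at the saddle points of the more downhill steps; this step is of the more downhill half. Three classes computed alike, in the order of their median reaction energies, each with that median and with the median of how far the bonds have come at its saddle points: this step's class, 120 steps: -52.6 kcal/mol, 28%; a 4 pi electrocyclic ring closure of a pentadienyl cation, 43 steps: -19.5 kcal/mol, 29%; a loss of dihydrogen from a cyclohexa-1,4-diene to an arene, 45 steps: -3.4 kcal/mol, 47%. On a next step of this step's class allow for 5 points to either side of the class's median: eight of ten or more of its steps lie within that; less far the more downhill that next step is.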